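A: Here is the step: `CO[C@H:1]1[CH:2]=[C:6](OC(C)(C)C)[C:4]1=O>>CO/[CH:1]=[CH:2]/[C:6](OC(C)(C)C)=[C:4]=O`. No pair of atoms gains a bond that it lacked, and C4-C1 is the one bond that breaks. That opens the four-membered ring. C4-C6 rises to a double bond, C2-C1 rises to a double bond, and C6-C2 drops to a single bond.

B: Where do the substituents stand?

A: The methoxy group stands on C1, the tert-butoxy group on C6, and the carbonyl oxygen stays on C4 on both sides of the arrow. The step drawn here, read from left to right, is an electrocyclic ring opening of a cyclobutenone to a vinylketene.

B: Where was the geometry found?

A: The saddle point and the minima on both sides were optimised at B3LYP-D3(BJ)/def2-SVP. Every other level is a single point on those geometries.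

B: How high is the barrier, then, and how far does the number differ from level to level? And what separates the two sides?

A: What follows is electronic energy at B3LYP-D3(BJ)/def2-SVP in the gas phase wherever nothing else is named, with each barrier counted from the reactant at its lowest located minimum. The step has a barrier of 25.6 kcal/mol in electronic energy above the reactant at its lowest located minimum at B3LYP-D3(BJ)/def2-SVP in the gas phase.

B: Now the single points, one basis set after another.

A: The first brings a barrier of 25.7 kcal/mol in electronic energy above the reactant at its lowest located minimum at B3LYP-D3(BJ)/6-31G(d)//B3LYP-D3(BJ)/def2-SVP in the gas phase. The second brings a barrier of 24.4 kcal/mol in electronic energy above the reactant at its lowest located minimum at B3LYP-D3(BJ)/def2-TZVP//B3LYP-D3(BJ)/def2-SVP in the gas phase.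

B: And the two remaining functionals, each on that same basis set?

A: The third single point comes to a barrier of 27.8 kcal/mol in electronic energy above the reactant at its lowest located minimum at PBE0-D3(BJ)/def2-TZVP//B3LYP-D3(BJ)/def2-SVP in the gas phase. The fourth comes to a barrier of 30.3 kcal/mol in electronic energy above the reactant at its lowest located minimum at ωB97M-V/def2-TZVP//B3LYP-D3(BJ)/def2-SVP in the gas phase.

B: Now the reaction energies, in the same order.

A: The optimised minima themselves give a reaction energy in electronic energy between the separate, relaxed molecules of the two sides at B3LYP-D3(BJ)/def2-SVP in the gas phase that comes to 7.1 kcal/mol. The first single point gives a reaction energy in electronic energy between the separate, relaxed molecules of the two sides at B3LYP-D3(BJ)/6-31G(d)//B3LYP-D3(BJ)/def2-SVP in the gas phase that comes to 8.5 kcal/mol. Next stands a reaction energy in electronic energy between the separate, relaxed molecules of the two sides at B3LYP-D3(BJ)/def2-TZVP//B3LYP-D3(BJ)/def2-SVP in the gas phase that comes to 5.5 kcal/mol. The third single point brings a reaction energy in electronic energy between the separate, relaxed molecules of the two sides at PBE0-D3(BJ)/def2-TZVP//B3LYP-D3(BJ)/def2-SVP in the gas phase that comes to 10.8 kcal/mol. The fourth brings a reaction energy in electronic energy between the separate, relaxed molecules of the two sides at ωB97M-V/def2-TZVP//B3LYP-D3(BJ)/def2-SVP in the gas phase that comes to 10.2 kcal/mol.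

B: Back to the saddle point. How far does each single point lie from the barrier at the level of the geometry?

A: Take the two basis sets in turn. Going from B3LYP-D3(BJ)/def2-SVP to B3LYP-D3(BJ)/6-31G(d)//B3LYP-D3(BJ)/def2-SVP, in electronic energy in the gas phase, moves the barrier, counted from the reactant at its lowest located minimum, by 0.2 kcal/mol, which counts as about the same. For the second one, going from B3LYP-D3(BJ)/def2-SVP to B3LYP-D3(BJ)/def2-TZVP//B3LYP-D3(BJ)/def2-SVP, in electronic energy in the gas phase, lowers the barrier, counted from the reactant at its lowest located minimum, by 1.1 kcal/mol.

B: And the remaining two?

A: For the third single point, going from B3LYP-D3(BJ)/def2-SVP to PBE0-D3(BJ)/def2-TZVP//B3LYP-D3(BJ)/def2-SVP, in electronic energy in the gas phase, raises the barrier, counted from the reactant at its lowest located minimum, by 2.2 kcal/mol. For the fourth, going from B3LYP-D3(BJ)/def2-SVP to ωB97M-V/def2-TZVP//B3LYP-D3(BJ)/def2-SVP, in electronic energy in the gas phase, raises the barrier, counted from the reactant at its lowest located minimum, by 4.7 kcal/mol.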